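How far along its path does the saddle point of this step lie, and where does that place stand among steps of the same class?

The answer begins at the reactant end of the path, where two separate molecules are present and no bond has started to change. The step as drawn runs `COC[N:9]=[N+:8]=[N-:4].C[C:2]#[C:3]C(F)F>>COC[n:9]1[n:8][n:4][c:3](C(F)F)[c:2]1C`. The step drawn here, read from left to right, is a 1,3-dipolar cycloaddition of an azide to an alkyne.

The molecule on the left of the drawing holds a chain of three nitrogens, N9, N8 and N4. N9 is joined to N8 by a drawn double bond, and N8 is joined to N4 in the same way. N8 carries a formal positive charge, N4 a formal negative charge, and N9 carries none. N9 also bears the one substituent of the chain: a methylene carbon joined to an oxygen, and that oxygen carries a methyl group, so the whole is a methoxymethyl group. N4 bears no substituent.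

The second molecule has a carbon-carbon triple bond between C2 and C3. C2 bears a methyl group. C3 bears a difluoromethyl group, a carbon with two fluorines and one hydrogen. Neither C2 nor C3 carries a hydrogen of its own.

Two bonds form. N9-C2 forms and joins the substituted end of the nitrogen chain to the carbon with the methyl group. N4-C3 forms and joins the unsubstituted end of the chain to the carbon with the difluoromethyl group. No bond is drawn as breaking.

The product holds a five-membered ring of three nitrogens and two carbons, in the sequence N9, N8, N4, C3, C2. The methoxymethyl group stays on N9, the methyl group on C2 and the difluoromethyl group on C3. The methyl group therefore stands on the ring carbon next to N9, and the difluoromethyl group stands on the ring carbon next to N4. N9-N8, N8-N4 and C2-C3 are all drawn as ring bonds in the product.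

At the saddle point, N9, N8, N4, C3 and C2 form a ring of five atoms.

A bond's progress is the share made of its change in Wiberg bond order from end to end of the path; the energies, electronic, in the gas phase, at B3LYP-D3(BJ)/def2-SVP, count from the complex of the two partners. This step's barrier is 20.0 kcal/mol and its reaction energy -68.0 kcal/mol. The saddle point has N9-C2 at 2.22 Å (bond order 0.26) and N4-C3 at 2.16 Å (bond order 0.29). 22%: so far, on the mean, the two forming bonds have come at the saddle point; over 204 steps of the class, computed alike, the median is 22%, and the middle eight tenths run from 21% to 24%: this step lies at that median. Of these steps the half with a reaction energy of -66.6 kcal/mol or under has its saddle points at a median of 21%, the other half at 22%: within a point of each other: in this class the two halves do not part; this step is of the more downhill half. Beside two other classes computed alike, from the most downhill on, each with its median reaction energy and the median of how far the bonds have come at its saddle points: this step's class, 204 steps: -66.6 kcal/mol, 22%; a hetero-Diels-Alder reaction of a heterodiene with an alkene, 153 steps: -28.7 kcal/mol, 36%; a 1,3-shift of a silyl group from carbon to oxygen, 171 steps: -7.8 kcal/mol, 54%. In this step's class the bonds have come within 2 points of the class's median in eight of ten or more of the steps: so much to allow for on a next step of the class.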